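`[CH3:9][C:3](C)(C)[C:2](=[O:6])[NH:7][c:4]1[c:5](nc(C)c(CC)c1C(=O)c1cc(C)cc(c1)C)[OH:1]`

Beside the bond C2-N7 sit, on the carbon side, the carbonyl oxygen O6 and a tert-butyl group attached through C3, and on the nitrogen side, the hydrogen H7 and the carbon C4 of a pyridine ring: `[CH3:9][C:3](C)(C)[C:2](=[O:6])[NH:7][c:4]1[c:5](nc(C)c(CC)c1C(=O)c1cc(C)cc(c1)C)[OH:1]`. No bond forms or breaks: this is a rotation about the carbon-nitrogen bond in an N-aryl amide. Ring carbon C4 lies between C5, which carries the hydroxyl oxygen O1, and a ring carbon that carries a dimethylbenzoyl group. The ring nitrogen is bonded to C5, and the remaining ring positions hold a methyl group and an ethyl group. Behind both geometries and energies stands a neural network potential named OrbMol v2.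

The drawing leaves several matters open. Which group faces O6 at each end of the motion? Does N7 keep its bonds in one plane on the way over the top? Does the pyridine ring hold still while the amide turns, and does the tert-butyl group? How does H7 stand toward O1 as it swings past? How much energy does the crossing take, and where does the step end?

The torsions come first, as they carry the motion itself. In the form it leaves C4 stands on the side of O6, and in the form it reaches H7 does. In the form it leaves the torsion O6-C2-N7-H7 is about 180°, at the transition state 63°, in the form it reaches about 0°. The torsion O6-C2-N7-C4 is about 0° in the form it leaves, -73° in the transition state and about -175° in the form it reaches. At the saddle point both groups on N7 lean toward O6, one on each face of the carbonyl plane.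

The bond under rotation and the atoms bonded to it come next. C2-N7 moves from 1.37 Å in the form it leaves to 1.45 Å at the transition state and to 1.38 Å in the form it reaches. At the saddle point the sum of the three bond angles at N7 comes to about 345°; it is 360° in the form it leaves and 360° in the form it reaches. C2-O6 measures 1.20 Å at the saddle, against 1.22 Å in the form it leaves and 1.22 Å in the form it reaches. The potential was fitted to ωB97M-V/def2-TZVPD.

The hydroxyl group on C5 enters the account through its oxygen. The distance H7···O1 is 3.4 Å in the form it leaves, 2.3 Å at the saddle point and 3.2 Å in the form it reaches.

The neighbouring groups join in as well. A turn about C4-N7 comes with the motion: in the form it leaves the tilt about C4-N7, counted from flat, is about 70°, at the saddle point about 10°, in the form it reaches about 85°. A turn about C2-C3 comes with the motion: at the transition state the dihedral angle N7-C2-C3-C9 comes to -36°; it is about 5° in the form it leaves and about 0° in the form it reaches.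

The energies complete the answer. Counting starts at the starting form, in gas-phase electronic energy. The crossing demands a barrier of 18.8 kcal/mol. The path began from one starting conformer. The step ends 8.0 kcal/mol above its start, leaving 10.8 kcal/mol for the reverse step. Just one of the two paths over the top was computed.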